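Consider what the two partners bring to this case. In `[CH2:3]=[N+:6]1CCC(=O)[N-:1]1` a five-membered ring contains two adjacent nitrogen atoms, N1 and N6. N1 bears the formal negative charge and sits next to the carbonyl group of the ring; N6 bears the formal positive charge and carries C3, an exocyclic methylene carbon joined to it by a double bond. Two ring methylene groups link N6 to the carbonyl carbon. In `C[C:7]#[C:5]Br` the reacting atoms are the two carbons of the triple bond: C5 carries bromine and C7 carries a methyl group, so neither of them bears a hydrogen. The reaction as drawn is `O=C1CC[N+:6](=[CH2:3])[N-:1]1.C[C:7]#[C:5]Br>>C[C:7]1=[C:5](Br)[CH2:3][N:6]2CCC(=O)[N:1]21`. As drawn, from left to right, this step is a 1,3-dipolar cycloaddition of an azomethine imine to an alkyne.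

Two bonds form, and the drawing says which atoms they join. C3-C5 is a new bond from the methylene carbon to the carbon that bears bromine, and N1-C7 is a new bond from the negatively charged nitrogen to the carbon that bears the methyl group. C3-N6 drops to a single bond. C5-C7 is drawn triple on the left of the arrow and double on the right. The product `C[C:7]1=[C:5](Br)[CH2:3][N:6]2CCC(=O)[N:1]12` contains two five-membered rings that share the nitrogen-nitrogen bond, and it carries no formal charge. The bromine stays on C5 and the methyl group on C7.

What the drawing leaves open is the course of the step along the path, and the calculation speaks to that. Here the level is B3LYP-D3(BJ)/def2-SVP in the gas phase, energies are told in electronic energy and a barrier is measured from the complex of the two partners, save where something else is named. The bond orders are of Wiberg's kind, in the IAO basis.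

The distances to watch on the climb are those between C3 and C5 and between N1 and C7. 25% of the way along the stretch of the path in which the bonds change, the electronic energy at B3LYP-D3(BJ)/def2-SVP in the gas phase lies 13.4 kcal/mol above the complex of the two partners; C3-C5 measures 2.27 Å (bond order 0.25), N1-C7 measures 2.48 Å (0.15).

Where on the path does the transition state lie? The transition state lies at 30% of the stretch of the path in which the bonds change. How high does it stand? The calculation gives a 13.7 kcal/mol barrier at B3LYP-D3(BJ)/def2-SVP in the gas phase, in electronic energy, above the complex of the two partners. Beside it stands a 16.7 kcal/mol barrier at ωB97M-V/def2-TZVP//B3LYP-D3(BJ)/def2-SVP in the gas phase, in electronic energy, above the complex of the two partners. How far have the two forming bonds changed there? The two forming bonds have made 25% of their change in bond order at the transition state, on average: by that measure (under 40% early, over 60% late) it is early; where it lies on the way, in per cent of the stretch, is another measure.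

Do C3-C5 and N1-C7 change together, or one after the other? Along the path C3-C5 changes before N1-C7. Taking each of the two bonds by itself, C3-C5 is half changed at 40% of the stretch of the path in which the bonds change, and N1-C7 is half changed at 65% of that stretch. The path has a single stage.

Then the same two bonds, C3-C5 and N1-C7, come up again. 98% of the way along the stretch of the path in which the bonds change, the electronic energy at B3LYP-D3(BJ)/def2-SVP in the gas phase lies 35.4 kcal/mol below the complex of the two partners; C3-C5 measures 1.52 Å (bond order 0.99), N1-C7 measures 1.54 Å (0.96). From the point at 98% of that stretch the energy has 20.8 kcal/mol yet to fall to the minimum at the product end of the path. For the whole step, the calculation gives a -56.2 kcal/mol reaction energy at B3LYP-D3(BJ)/def2-SVP in the gas phase, in electronic energy, between the minima at the two ends of the path.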